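In `Clc1ccccc1C[C:8]#[CH:6].C[S:7][OH:3]>>C[S@:7]([C:8](Cc1ccccc1Cl)=[CH2:6])=[O:3]`, the alkyne `[CH:6]#[C:8]Cc1ccccc1Cl` ends in C6, which bears one hydrogen, while C8 at the inner end of the triple bond bears a methylene group. That methylene group links C8 to a benzene ring with a chlorine on the neighbouring ring carbon. The sulfenic acid `C[S:7][OH:3]` has S7 bearing a methyl group and O3, and O3 bears H3. As drawn, from left to right, this step is a syn addition of a sulfenic acid to an alkyne over five centres, giving the vinyl sulfoxide. The centres in play are C6, C8, S7, O3 and H3. The O3-H3 bond breaks and the C6-H3 bond forms, on the terminal carbon of the alkyne. The C8-S7 bond forms at the inner alkyne carbon, the one with the methylene group, and C6-C8 drops to a double bond. The sulfur-oxygen bond is drawn single on the left and double on the right. New in `[CH2:6]=[C:8](Cc1ccccc1Cl)[S@@:7](C)=[O:3]` is a methylene end at C6, which now bears two hydrogens, the former H3 among them. C8 now bears sulfur beside its methylene group, and S7 bears the methyl group, C8 and O3. In the steps of this class two molecules meet at the saddle point; either barrier is a height above the separated molecules; energies, harmonic frequencies and geometries are from B3LYP-D3(BJ)/def2-SVP, each gas ideal, 1 atm, 298.15 K. To reach a free energy of activation the electronic barrier is corrected for zero-point energy, for thermal enthalpy and, through minus the temperature times its change, for entropy. For this step the calculation gives 4.2 kcal/mol in electronic energy and 16.3 kcal/mol in free energy: its correction is +12.1 kcal/mol. Taken alone the entropy term amounts to +14.0 kcal/mol; joining two freely moving molecules into one unit at the saddle point trades translation and rotation for vibration. Four in five of 338 counted steps of the class show a correction from +9.4 kcal/mol to +12.2 kcal/mol, median +10.7 kcal/mol; this step's correction lies inside that range. On a further step of the class add 10.7 kcal/mol to the electronic barrier and keep a margin of 1.5 kcal/mol: that held in at least four of five counted steps. Checked on this step itself: 14.9 kcal/mol from the rule, 16.3 kcal/mol from the calculation, a distance of 1.4 kcal/mol, inside the margin.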